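How high is the barrier of this step, and from where do we count it?

One saddle point can carry several correct numbers, and we will go through them slowly, beginning with the drawing. Take the step as drawn: `C[C:3]1=[C:9](C(=O)C(F)(F)F)[N:1](C)[C:8](=[O:4])[C:5]1=O>>C[C:3](/[C:9](C(=O)C(F)(F)F)=[N:1]/C)=[C:5]=O.[C-:8]#[O+:4]`. The ring of the reactant has five atoms. N1 and C3 each carry a methyl group, and C9 carries the trifluoroacetyl group. C8 and C5 are neighbouring carbonyl carbons, and O4 sits on C8. As drawn, from left to right, this step is a loss of carbon monoxide from a pyrrole-2,3-dione to an imidoylketene.

Now read the bonds off the two sides. N1-C8 and C8-C5 break, and C8 departs with O4 as carbon monoxide. C8-O4 rises to a triple bond. N1-C9 rises to a double bond, C5-C3 rises to a double bond, and C3-C9 drops to a single bond.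

What would one expect from the structures alone? The forecaster judged that the strong carbon-oxygen triple bond and the new pi bonds would be set against the ring bonds lost and the amide stabilisation given up. It expected the balance to end uphill in electronic energy. The forecaster reasoned that the methyl on C3 and the trifluoroacetyl group on C9 would ease the climb through conjugation in the developing ketene.

Now we need an energy, and a convention for it. The level is ωB97M-V/def2-TZVP//B3LYP-D3(BJ)/def2-SVP in the gas phase and the energies are given in electronic energy, unless something else is named; a barrier is counted from the reactant at its lowest located minimum. On that count, the step faces a barrier in electronic energy above the reactant at its lowest located minimum at ωB97M-V/def2-TZVP//B3LYP-D3(BJ)/def2-SVP in the gas phase that comes to 46.4 kcal/mol. The blind forecast of 37.0 kcal/mol for the barrier in electronic energy above the reactant at its lowest located minimum at ωB97M-V/def2-TZVP//B3LYP-D3(BJ)/def2-SVP in the gas phase lies 9.4 kcal/mol under the calculated value.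

Your second question concerns the zero. The minimum at the reactant end of the path is a starting point of its own, and from it the calculation reports a barrier in electronic energy above the minimum at the reactant end of the path at ωB97M-V/def2-TZVP//B3LYP-D3(BJ)/def2-SVP in the gas phase that comes to 46.5 kcal/mol.

Next, keep the structures and change the method: the barrier in electronic energy above the reactant at its lowest located minimum in the gas phase, always with the saddle point and the minima on both sides as optimised at B3LYP-D3(BJ)/def2-SVP, comes to 50.0 kcal/mol at B3LYP-D3(BJ)/def2-SVP, 46.6 kcal/mol at M06-2X/6-311+G(d,p), 46.7 kcal/mol at M06-2X/def2-TZVP, 57.8 kcal/mol at PBE0-D3(BJ)/def2-SVP and 46.4 kcal/mol at ωB97M-V/def2-TZVP. Now the shifts, one by one. Going from B3LYP-D3(BJ)/def2-SVP to M06-2X/6-311+G(d,p)//B3LYP-D3(BJ)/def2-SVP, in electronic energy in the gas phase, lowers the barrier, counted from the reactant at its lowest located minimum, by 3.4 kcal/mol. Next, going from B3LYP-D3(BJ)/def2-SVP to M06-2X/def2-TZVP//B3LYP-D3(BJ)/def2-SVP, in electronic energy in the gas phase, lowers the barrier, counted from the reactant at its lowest located minimum, by 3.3 kcal/mol. Then, going from B3LYP-D3(BJ)/def2-SVP to PBE0-D3(BJ)/def2-SVP//B3LYP-D3(BJ)/def2-SVP, in electronic energy in the gas phase, raises the barrier, counted from the reactant at its lowest located minimum, by 7.9 kcal/mol.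

Last, where does the step lead? The path ends on a reaction energy in electronic energy between the minima at the two ends of the path at ωB97M-V/def2-TZVP//B3LYP-D3(BJ)/def2-SVP in the gas phase that comes to 29.6 kcal/mol. Its two ends also show a reaction energy in electronic energy between the minima at the two ends of the path at B3LYP-D3(BJ)/def2-SVP in the gas phase that comes to 40.0 kcal/mol. The step comes with a reaction energy in electronic energy between the separate, relaxed molecules of the two sides at ωB97M-V/def2-TZVP//B3LYP-D3(BJ)/def2-SVP in the gas phase that comes to 30.6 kcal/mol. The blind forecast of 8.0 kcal/mol for the reaction energy in electronic energy between the separate, relaxed molecules of the two sides at ωB97M-V/def2-TZVP//B3LYP-D3(BJ)/def2-SVP in the gas phase lies 22.6 kcal/mol under the calculated value.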